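On seeing `C[CH2:2][C:3](N)(N)[NH:1][OH:6]` beside `C[CH2:2][NH:1][C:3](N)(N)[OH:6]`, the forecaster thought of a double migration across the bond between C3 and N1, a bond that is drawn unchanged on both sides. The drawn structures show what has to happen. In the reactant C3 carries the ethyl group through C2, two amino groups and N1, and N1 carries the hydroxyl oxygen O6. In the product the ethyl group sits on N1 and the hydroxyl group on C3. C3-C2 breaks and N1-O6 breaks, while C2-N1 forms and C3-O6 forms. The reacting atoms C2, C3, N1 and O6 make up a ring of four atoms at the transition state.

The forecaster reasoned that an exchange of this kind should be costly, because both migrating groups would have to pass through bridged, partly bonded arrangements at once. It reasoned that several features would soften the cost. The two amino groups on C3 were expected to support positive character at that carbon as the ethyl group departs. The forecaster pictured a polarised saddle point, in which the leaving hydroxyl group would carry negative character. The bond between nitrogen and oxygen was thought to be intrinsically weak, and its cleavage was expected to be helped by the lone pair on N1 and by the arriving ethyl carbon. The forecaster weighed the intrinsic cost of a four-centred shift against this assistance, and its barrier should be read as the balance of the two. For the geometry, the forecaster expected the carbon-carbon bond to be clearly stretched at the saddle point. The weaker bond between nitrogen and oxygen was expected to be somewhat less extended in absolute terms. The forecaster judged that the new bonds would be only partly made while both old bonds would be substantially but incompletely broken. The forecaster concluded that the transition state would be central.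

The geometry comes before the energy. The optimised reactant has C3-C2 measuring 1.54 Å at the reactant end of the path and N1-O6 measuring 1.43 Å. At the saddle point, which carries a single imaginary frequency of 607i cm-1, the migrating ethyl carbon is found with C3-C2 measuring 2.15 Å at the transition state. On this carbon-carbon distance, the forecast of 2.05 Å for C3-C2 was 0.10 Å too short, which counts as a hit. The hydroxyl oxygen is the other migrating atom, and the same structure has N1-O6 measuring 2.06 Å. The forecast of 1.85 Å for N1-O6 was 0.21 Å too short. The two new contacts complete the four-membered arrangement, with C2-N1 measuring 2.14 Å and C3-O6 measuring 2.49 Å.

How far each bond has changed is a question for bond orders; here bond orders are Wiberg bond orders in the IAO basis and charges are IAO charges, at B3LYP-D3(BJ)/def2-SVP. For the two breaking bonds, C3-C2 has covered 68% of the way to its product bond order at the transition state, and N1-O6 has covered 62% of the way to its product bond order. For the two forming bonds, C2-N1 has covered 31% of the way to its product bond order, whereas C3-O6 has covered 0% of the way to its product bond order. The oxygen atom shows a charge of -0.48 e on O6 at the reactant end of the path and a charge of -0.81 e on O6 at the transition state. Its future partner C3 shows a charge of 0.33 e on C3 at the reactant end of the path and a charge of 0.44 e on C3 at the transition state. As for the sequence, along the path C3-O6 lags behind N1-O6, and the path runs in two stages through a single transition state, with no minimum between them. Over the whole set, on average the four forming and breaking bonds stand at 41% of their change in bond order at the transition state. Regarding the place of the saddle point on the path, the blind forecast that the transition state would be central holds: the saddle point is central.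

The height of the saddle point remains. For the energies, the level is ωB97M-V/def2-TZVP//B3LYP-D3(BJ)/def2-SVP in the gas phase and the energies are given in electronic energy, unless something else is named; a barrier is counted from the minimum at the reactant end of the path. The rearrangement as a whole has a reaction energy in electronic energy between the minima at the two ends of the path at ωB97M-V/def2-TZVP//B3LYP-D3(BJ)/def2-SVP in the gas phase that comes to -33.2 kcal/mol. The climb to the four-membered transition state comes out as a 70.9 kcal/mol barrier in electronic energy above the minimum at the reactant end of the path at ωB97M-V/def2-TZVP//B3LYP-D3(BJ)/def2-SVP in the gas phase. Against that value, the blind forecast of 42.0 kcal/mol for the barrier in electronic energy above the minimum at the reactant end of the path at ωB97M-V/def2-TZVP//B3LYP-D3(BJ)/def2-SVP in the gas phase was 28.9 kcal/mol too low.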